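`CC[C:7]#[N+:8][O-:2].COC[C:4]#[C:9]C>>CC[c:7]1[n:8][o:2][c:4](COC)[c:9]1C`

`CC[C:7]#[N+:8][O-:2].C[C:9]#[C:4]Br>>CC[c:7]1[n:8][o:2][c:4](Br)[c:9]1C`

Each of the two reactions drawn here, read from left to right, is a 1,3-dipolar cycloaddition of a nitrile oxide to an alkyne.

Both the methoxymethyl member and the bromo member start from the same nitrile oxide, in which C7 carries an ethyl group and is triply bonded to N8, with N8 positively charged and bonded to the negatively charged O2. The partner in both is an alkyne with the triple bond C9-C4, and C9 carries a methyl group in both. Two new bonds form in each reaction: C7-C9 joins the nitrile carbon to the methyl-bearing alkyne carbon, and O2-C4 joins the oxygen to the other alkyne carbon. As drawn, no bond breaks. C7-N8 and C9-C4, triple on the left, stand as ring bonds of the product. The one group that changes sits on C4, an atom that gains a bond: a methoxymethyl group in the methoxymethyl member, attached through its methylene carbon, and a bromine atom in the bromo member, attached directly. Each product is an isoxazole, a ring of five atoms running O2, N8, C7, C9, C4, with the formal charges gone. C7 bears the ethyl group, C9 the methyl group, and C4 keeps the methoxymethyl group or the bromine atom.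

The energies in both media rest on the geometries optimised in the gas phase; the numbers compared are electronic energies at B3LYP-D3(BJ)/def2-SVP; the two barriers have the same kind of zero: the separated molecules; no lower barrier is named where the two lie within 1.0 kcal/mol. The methoxymethyl member comes to a barrier of 11.5 kcal/mol in the gas phase, the bromo member to one of 14.3 kcal/mol, a gap of 2.8 kcal/mol with the methoxymethyl member as the lower. The barriers in a conductor-like polarizable continuum model of toluene are 12.6 kcal/mol for the methoxymethyl member and 14.9 kcal/mol for the bromo member; the gap is 2.3 kcal/mol, and the lower barrier is the methoxymethyl member's. The methoxymethyl member's barrier moves by +1.1 kcal/mol from the gas phase to the conductor-like model of toluene, the bromo member's by +0.6 kcal/mol: the gap (the bromo member's barrier less the methoxymethyl member's) goes from +2.8 kcal/mol to +2.3 kcal/mol and so moves by 0.5 kcal/mol. For the 342 pairs counted in this class, which 234 reactions make up, 1.1 kcal/mol is the median size of a barrier's move and 0.2 kcal/mol that of a gap's; eight of ten gaps move by 0.5 kcal/mol or less; 180 of the pairs have a gap that is called in the gas phase: in the conductor-like model of toluene the order is kept in 162 of these, turned round in none and too close to call in 18; this pair is among those counted. For a further pair of this class, carry the gap over from the gas phase to the conductor-like model of toluene unchanged and allow 0.5 kcal/mol, which covers eight cases of ten; the barriers themselves move at least twice as far: 1.1 kcal/mol in the median against 0.2 kcal/mol; what is counted is what the change of medium does to a pair's gap, not the error of the continuum model. With 0.5 kcal/mol, the move of this pair's gap lies within the allowance of 0.5 kcal/mol; the methoxymethyl member has the lower barrier in the gas phase and in the conductor-like model of toluene alike: the order holds.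

How often such an estimate holds was counted on some computed cases of the class; for further cases it may hold less often.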